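How high is the barrier of this step, and how near did a forecast from the structures alone come?

Good question, so let us go slowly. The forecaster could see the structures, the bonds that change, the level, the medium and what was asked; it could see no number of the calculation. Here is the step it saw: `c12nc(nc-2cn(Cc2ccc[n:3]c2)cc1)-c1ccccc1.[CH3:9][Br:5]>>c1cccc(-c2nc3ccn(cc-3n2)Cc2c[n+:3](ccc2)[CH3:9])c1.[Br-:5]`. The change drawn is a substitution of halide by a pyridine-type ring nitrogen. N3 is the nitrogen of the pyridine ring, and C9 is the carbon of the bromomethane. A methylene link joins that ring to a fused bicyclic unit bearing a phenyl group. N3-C9 forms and C9-Br5 breaks. The drawn product carries a formal positive charge on N3, and bromide stands beside it as an anion.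

The forecaster reasoned that the lone pair of N3 would attack C9 from behind as bromide left. It expected two neutral molecules to become an ion pair, with nothing to stabilise the growing charge separation. The forecaster concluded that the transition state should be late. The forecaster judged that the effects of the fused unit on N3 would roughly cancel, and it expected the behaviour of plain pyridine with bromomethane to stay largely intact. The forecaster reasoned that joining two molecules should cost translational and rotational entropy on top of the electronic barrier. For the lengths, it expected the carbon-bromine bond to be clearly stretched from its normal value. It expected the new nitrogen-carbon bond to remain longer than its final value and short for a partial bond because the transition state should be late.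

Now we can turn from expectation to calculation. The energies and coordinates come from OrbMol v2 (a neural network potential). For everything below, energies are gas-phase free energy (298 K, 1 atm, low modes treated after Grimme), measured from the separated molecules, where nothing else is named.

Take the height of the step. This step carries a barrier of 42.8 kcal/mol. The blind guess of 29.0 kcal/mol for the barrier turned out 13.8 kcal/mol too low. The path was traced from one starting conformer.

GFN2-xTB yielded charges and Wiberg bond orders. With that said, how far have the two bonds come at the transition state? The structure there has a bond order of 0.43 for N3-C9 in the transition structure beside a bond order of 0.50 for C9-Br5. Turning to the two reactants, the substrate has given up charge at the saddle point, and the bromomethane has taken up charge at the saddle point.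

Now the distances, bond by bond. Take the new bond: the calculation yields an N3-C9 distance of 1.46 Å in the path's last minimum and an N3-C9 distance of 1.88 Å at the saddle point. The guess of 2.03 Å for N3-C9 ended up 0.15 Å too long. For the bond that breaks, the optimised structures give C9-Br5 of length 1.94 Å at the reactant end of the path and a C9-Br5 distance of 2.50 Å at the saddle. The forecast of 2.47 Å for C9-Br5 lay 0.03 Å too short. The potential aims to copy ωB97M-V/def2-TZVPD.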